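Which bonds have to be made and which broken, atom by atom, in `C[N-:6][N+:8]#[C:5]C(F)(F)F.CO[C@@H](C)[CH:9]=[O:7]>>CO[C@@H](C)[C@H:9]1[N:6](C)[N:8]=[C:5](C(F)(F)F)[O:7]1`?

As drawn, from left to right, this step is a 1,3-dipolar cycloaddition of a nitrile imine to a carbonyl group.

The product side has two new bonds, C5-O7 and N6-C9. No bond is gone outright. C5-N8 is drawn triple on the left and double on the right, and O7-C9 drops to a single bond.

What are the two molecules on the left, and what sits at their reacting atoms? One is `C[N-:6][N+:8]#[C:5]C(F)(F)F`, an open chain that runs N6, N8, C5. N6 carries a methyl group and a formal negative charge, N8 carries a formal positive charge and no substituent, and C5 carries a trifluoromethyl group. The other is `CO[C@@H](C)[CH:9]=[O:7]`, an aldehyde. Its C9 bears O7, one hydrogen and a stereocentre carbon, which in turn holds a methoxy group and a methyl group.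

What stands on the right? The single molecule `CO[C@@H](C)[C@@H:9]1[O:7][C:5](C(F)(F)F)=[N:8][N:6]1C` is a five-membered ring that runs O7, C5, N8, N6, C9 and back to O7. It carries no formal charge. C9 is bonded to O7, N6, one hydrogen and the methoxy-bearing carbon, and it is a new stereocentre.

Electronic energies in the gas phase are used throughout; both levels are run on one set of geometries, from B3LYP-D3(BJ)/def2-SVP; each reaction energy is taken between the separate, relaxed molecules of the two sides. This step's reaction energy reads -50.1 kcal/mol at B3LYP/def2-SVP and -56.4 kcal/mol at B3LYP-D3(BJ)/def2-SVP: a shift of -6.3 kcal/mol. Among the 67 steps counted for this class, the same change of level shifts the reaction energy by -6.0 kcal/mol in the median, by -8.0 kcal/mol to -4.3 kcal/mol in eight of ten; this step, one of those counted, lies inside that span. For a further step in this class, the estimate of the reaction energy at B3LYP-D3(BJ)/def2-SVP is the value at B3LYP/def2-SVP less 6.0 kcal/mol, give or take 2.0 kcal/mol, that span's farthest reach from its median; that margin is on the change of level alone. Applied to this step, the rule turns -50.1 kcal/mol into -56.1 kcal/mol (less 6.0 kcal/mol), where B3LYP-D3(BJ)/def2-SVP gives -56.4 kcal/mol, a gap of 0.3 kcal/mol, inside the margin.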